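`C[N-:5][N+:1]#[C:3]C(F)(F)F.COC(OC)[C:9]#[CH:2]`

What sits at the reacting atoms? A trifluoromethyl group stands on C3 and a methyl group on N5. C9 carries a carbon with two methoxy groups, and C2 carries a hydrogen. As drawn, the reaction is `C[N-:5][N+:1]#[C:3]C(F)(F)F.COC(OC)[C:9]#[CH:2]>>COC(OC)[c:9]1[c:3](C(F)(F)F)[n:1][n:5](C)[cH:2]1`.

The step drawn here, read from left to right, is a 1,3-dipolar cycloaddition of a nitrile imine to an alkyne.

Which molecules stand on each side? The left side holds two. The nitrile imine is an open chain of C3, N1 and N5, with a triple bond between C3 and N1, a formal positive charge on N1 and a formal negative charge on N5. The alkyne has its triple bond between C9 and C2, at the end of its carbon chain. The right side holds one uncharged molecule, a pyrazole: a ring of five atoms, three carbons and two adjacent nitrogens.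

Which bonds are new? Two bonds form, C3-C9 and N5-C2. C3 bonds to the alkyne carbon that bears the substituent, and N5 bonds to the alkyne carbon that bears the hydrogen. The ring closes in the order N5, N1, C3, C9, C2.

Which bonds are gone? No pair of atoms bonded on the left is parted on the right. The two triple bonds are absent from the product: with alternating bonds written into the ring, C3-N1 and C9-C2 each stand there as a double bond.

What stands next to what in the ring? The trifluoromethyl group and the carbon with the two methoxy groups sit on neighbouring ring atoms, and N1 bears no group.

By reaction energy is meant the difference between the separate, relaxed molecules of the two sides; one set of geometries, optimised at B3LYP-D3(BJ)/def2-SVP, serves both levels; the energies are electronic, in the gas phase. For this step the calculation gives a reaction energy of -117.0 kcal/mol at M06-2X/def2-TZVP and of -120.1 kcal/mol at ωB97M-V/def2-TZVP: the reaction energy shifts by -3.1 kcal/mol. Over 384 counted steps of this class, the same change of level shifts the reaction energy by -4.0 kcal/mol in the median, by -5.1 kcal/mol to -3.1 kcal/mol in eight of ten; this step is among those counted and lies at the upper end of that span. Given a further step of the class, take 4.0 kcal/mol off the value at M06-2X/def2-TZVP, and the result estimates that step's reaction energy at ωB97M-V/def2-TZVP, usually to within 1.1 kcal/mol (how far that span reaches from its median); the margin tells how well the one level can stand in for the other in this class, not how accurate either is. Applied to this step, the rule turns -117.0 kcal/mol into -121.0 kcal/mol (less 4.0 kcal/mol), against -120.1 kcal/mol at ωB97M-V/def2-TZVP, a gap of 0.9 kcal/mol, inside the margin.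

How often such an estimate holds was counted on some computed cases of the class; for further cases it may hold less often.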